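Two bonds have to be made in `CC(C)(C)/[CH:9]=[N+:1](/C)[O-:5].FC(F)[C:3]#[CH:6]>>CC(C)(C)[C@@H:9]1[N:1](C)[O:5][CH:6]=[C:3]1C(F)F`: C9-C3 and O5-C6. What has to give way for them? In the drawing nothing breaks outright, yet C9-N1 drops to a single bond, and C3-C6 is triple on the left and double on the right.

As drawn, from left to right, this step is a 1,3-dipolar cycloaddition of a nitrone to an alkyne.

At the saddle point of this step the reacting atoms form a ring of five atoms. Before any energy of that structure is taken at face value, one thing has to be known: where did the geometry come from? The saddle point and the minima on both sides were optimised at B3LYP-D3(BJ)/def2-SVP, and every other level in this account is a single point on those geometries.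

Three questions are open. How high is the barrier at each level? How far apart are those barriers? And what does the reaction energy come to at each level?

What follows is electronic energy at B3LYP-D3(BJ)/def2-SVP in the gas phase, with each barrier counted from the separated molecules, wherever nothing else is named. The geometry's own level comes first, and the calculation puts the step at a barrier of 6.9 kcal/mol at B3LYP-D3(BJ)/def2-SVP in the gas phase, in electronic energy, above the separated molecules. For the step as a whole, that same level has a -56.6 kcal/mol reaction energy at B3LYP-D3(BJ)/def2-SVP in the gas phase, in electronic energy, between the separate, relaxed molecules of the two sides.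

A sceptic stops at neither number, since each belongs to one level. What does M06-2X/6-31G(d) say on the same structures? On those geometries the calculation brings a barrier of 8.4 kcal/mol at M06-2X/6-31G(d)//B3LYP-D3(BJ)/def2-SVP in the gas phase, in electronic energy, above the separated molecules. Its value for the whole step is a -62.1 kcal/mol reaction energy at M06-2X/6-31G(d)//B3LYP-D3(BJ)/def2-SVP in the gas phase, in electronic energy, between the separate, relaxed molecules of the two sides. How large is the shift? From B3LYP-D3(BJ)/def2-SVP to M06-2X/6-31G(d)//B3LYP-D3(BJ)/def2-SVP the barrier, counted from the separated molecules, rises by 1.5 kcal/mol; both barriers are in electronic energy in the gas phase.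

Next comes PBE0-D3(BJ)/def2-SVP, with a barrier of 6.1 kcal/mol at PBE0-D3(BJ)/def2-SVP//B3LYP-D3(BJ)/def2-SVP in the gas phase, in electronic energy, above the separated molecules. The whole step stands at a -63.8 kcal/mol reaction energy at PBE0-D3(BJ)/def2-SVP//B3LYP-D3(BJ)/def2-SVP in the gas phase, in electronic energy, between the separate, relaxed molecules of the two sides. Against the geometry's own level, from B3LYP-D3(BJ)/def2-SVP to PBE0-D3(BJ)/def2-SVP//B3LYP-D3(BJ)/def2-SVP the barrier, counted from the separated molecules, moves by 0.8 kcal/mol: the two values count as about the same; both barriers are in electronic energy in the gas phase.

Now keep the functional of that last level and change the basis set. What has to be known is the same again. The calculation has a barrier of 10.9 kcal/mol at PBE0-D3(BJ)/def2-TZVP//B3LYP-D3(BJ)/def2-SVP in the gas phase, in electronic energy, above the separated molecules. For the whole step there is a -56.2 kcal/mol reaction energy at PBE0-D3(BJ)/def2-TZVP//B3LYP-D3(BJ)/def2-SVP in the gas phase, in electronic energy, between the separate, relaxed molecules of the two sides. The shift is this: from B3LYP-D3(BJ)/def2-SVP to PBE0-D3(BJ)/def2-TZVP//B3LYP-D3(BJ)/def2-SVP the barrier, counted from the separated molecules, rises by 4.0 kcal/mol; both barriers are in electronic energy in the gas phase.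

One functional remains, again with two basis sets. On the same geometries, its first basis set carries a barrier of 9.3 kcal/mol at ωB97X-D/def2-SVP//B3LYP-D3(BJ)/def2-SVP in the gas phase, in electronic energy, above the separated molecules, and the whole step comes to a -62.0 kcal/mol reaction energy at ωB97X-D/def2-SVP//B3LYP-D3(BJ)/def2-SVP in the gas phase, in electronic energy, between the separate, relaxed molecules of the two sides. From B3LYP-D3(BJ)/def2-SVP to ωB97X-D/def2-SVP//B3LYP-D3(BJ)/def2-SVP the barrier, counted from the separated molecules, rises by 2.4 kcal/mol; both barriers are in electronic energy in the gas phase.

What of its second basis set? On the same geometries, that basis set carries a barrier of 14.4 kcal/mol at ωB97X-D/def2-TZVP//B3LYP-D3(BJ)/def2-SVP in the gas phase, in electronic energy, above the separated molecules. The whole step there is a -53.5 kcal/mol reaction energy at ωB97X-D/def2-TZVP//B3LYP-D3(BJ)/def2-SVP in the gas phase, in electronic energy, between the separate, relaxed molecules of the two sides. From B3LYP-D3(BJ)/def2-SVP to ωB97X-D/def2-TZVP//B3LYP-D3(BJ)/def2-SVP the barrier, counted from the separated molecules, rises by 7.5 kcal/mol; both barriers are in electronic energy in the gas phase.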